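The step to think through is `CO[C:4](=O)[C@@:2]1(C)[CH:1]=[CH:3][C:6](Cl)=[CH:7]1>>CO[C:4](=O)[C@H:7]1[C:2](C)=[CH:1][CH:3]=[C:6]1Cl`. The ring on both sides has five members. On the left, C2 is a quaternary ring carbon: it holds a methyl group and, through the carbonyl carbon C4, the ester group. Its ring neighbours are C1 and C7. C7 carries a hydrogen, and next to it stands C6 with the chlorine. On the right, C4 sits on C7, which keeps its hydrogen, and the methyl group stays on C2.

Which bonds change? C4-C7 forms and C4-C2 breaks. In the ring, C2-C1 rises to a double bond and C6-C3 rises to a double bond, while C7-C6 drops to a single bond and C3-C1 drops to a single bond.

The step drawn here, read from left to right, is a [1,5]-sigmatropic shift of an acyl group around a cyclopentadiene ring.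

How high is the saddle point of this shift, and how far does that number move with the kind of energy, with the level and with the medium? Every figure from here on needs a convention. Unless the sentence names something else, read every energy as electronic energy at ωB97M-V/def2-TZVP on geometries from B3LYP-D3(BJ)/def2-SVP in the gas phase and every barrier as measured from the reactant at its lowest located minimum. The bare electronic energy puts the saddle point at a barrier of 30.7 kcal/mol in electronic energy above the reactant at its lowest located minimum at ωB97M-V/def2-TZVP//B3LYP-D3(BJ)/def2-SVP in the gas phase.

What does each kind of energy make of it? Zero-point energy brings a barrier of 29.4 kcal/mol in electronic energy with zero-point energy above the reactant at its lowest located minimum at ωB97M-V/def2-TZVP//B3LYP-D3(BJ)/def2-SVP in the gas phase. Enthalpy brings a barrier of 29.2 kcal/mol in enthalpy above the reactant at its lowest located minimum at ωB97M-V/def2-TZVP//B3LYP-D3(BJ)/def2-SVP in the gas phase. The harmonic treatment of free energy gives a barrier of 30.3 kcal/mol in free energy (harmonic, 1 atm) above the reactant at its lowest located minimum at ωB97M-V/def2-TZVP//B3LYP-D3(BJ)/def2-SVP in the gas phase. The other standard state gives a barrier of 30.3 kcal/mol in free energy (harmonic, 1 M) above the reactant at its lowest located minimum at ωB97M-V/def2-TZVP//B3LYP-D3(BJ)/def2-SVP in the gas phase.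

The treatment of low modes after Grimme places each vibration's entropy between that of a harmonic oscillator and that of a free rotor, the softer the vibration the nearer to the rotor, while zero-point energy and enthalpy stay harmonic. This treatment gives a barrier of 29.7 kcal/mol in free energy (low modes after Grimme, 1 atm) above the reactant at its lowest located minimum at ωB97M-V/def2-TZVP//B3LYP-D3(BJ)/def2-SVP in the gas phase. With the other standard state it gives a barrier of 29.7 kcal/mol in free energy (low modes after Grimme, 1 M) above the reactant at its lowest located minimum at ωB97M-V/def2-TZVP//B3LYP-D3(BJ)/def2-SVP in the gas phase.

What do other levels say on the same structures? On the geometries optimised at B3LYP-D3(BJ)/def2-SVP, the saddle point's and those of the minima on both sides, the barrier in electronic energy above the reactant at its lowest located minimum in the gas phase comes to 28.2 kcal/mol at B3LYP-D3(BJ)/def2-SVP, 30.2 kcal/mol at ωB97X-D/6-311+G(d,p), 29.2 kcal/mol at ωB97X-D/def2-SVP and 30.7 kcal/mol at ωB97M-V/def2-TZVP. Set against the geometry's own level, in electronic energy in the gas phase, the change from B3LYP-D3(BJ)/def2-SVP to ωB97X-D/6-311+G(d,p)//B3LYP-D3(BJ)/def2-SVP raises the barrier, counted from the reactant at its lowest located minimum, by 2.0 kcal/mol.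

The medium comes next, as two solvents, each under two continuum models. For the first solvent, going from the gas phase to a conductor-like polarizable continuum model of toluene at B3LYP-D3(BJ)/def2-SVP, in electronic energy, moves the barrier, counted from the reactant at its lowest located minimum, by 0.3 kcal/mol: the two values count as about the same. With its second model, going from the gas phase to the SMD (solvation model based on density) continuum model of toluene at B3LYP-D3(BJ)/def2-SVP, in electronic energy, moves the barrier, counted from the reactant at its lowest located minimum, by 0.1 kcal/mol: the two values count as about the same. Turning to the other solvent, going from the gas phase to a conductor-like polarizable continuum model of acetonitrile at B3LYP-D3(BJ)/def2-SVP, in electronic energy, moves the barrier, counted from the reactant at its lowest located minimum, by 0.5 kcal/mol: the two values count as about the same. With its second model, going from the gas phase to the SMD (solvation model based on density) continuum model of acetonitrile at B3LYP-D3(BJ)/def2-SVP, in electronic energy, moves the barrier, counted from the reactant at its lowest located minimum, by 0.2 kcal/mol: the two values count as about the same.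

Where does the step lead? The shift shows a reaction energy of -3.7 kcal/mol in electronic energy between the minima at the two ends of the path at B3LYP-D3(BJ)/def2-SVP in the gas phase. The step has a reaction energy of -2.7 kcal/mol in electronic energy between the minima at the two ends of the path at ωB97M-V/def2-TZVP//B3LYP-D3(BJ)/def2-SVP in the gas phase.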